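Question: for the fragmentation `C#[C:2][C:9](=O)[CH2:8][CH:6](CO)[NH2:4]>>[H]/[N:4]=[CH:6]/CO.O=[C:9]=[CH2:8].C#[CH:2]`, where along the path does the transition state lie, how do the bonds change, and how high is the barrier?

Start with the reactant `C#[C:2][C:9](=O)[CH2:8][CH:6](CO)[NH2:4]` as drawn. N4 is a primary amine nitrogen that carries H4 and sits on C6. C6 also bears a hydroxymethyl group and is joined to the methylene carbon C8. C8 is joined to the carbonyl carbon C9, and C9 is joined to C2, the inner carbon of a terminal alkyne. Counting H4, N4, C6, C8, C9 and C2 gives six atoms, and these make up the ring of the transition state. Within that ring C2-H4 forms, N4-H4 breaks, C6-C8 breaks and C9-C2 breaks. C6-N4 rises to a double bond, and C8-C9 rises to a double bond. The result is three molecules: the imine `[H]/N=C/CO`, ketene `C=C=O` and acetylene `C#C`.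

What would one expect from the structures alone? The forecaster reasoned that three single bonds break while only one forms, so the step should cost much energy. The forecaster concluded that the transition state should therefore look like the products and come late. The forecaster thought that an amine hydrogen should be a reluctant partner in such a shift, and that an alkyne carbon should take it up reluctantly. It reasoned that the carbonyl group should ease the cleavage at C8. From these points the forecaster guessed its value for the barrier. On the sequence, the forecaster expected the hydrogen to leave N4 along with the stretching of C6-C8, and expected the scission of C9-C2 to be completed afterward. The forecaster pictured two stages through a single transition state.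

Two conventions come ahead of the numbers. On energies: unless something else is named, an energy here is an electronic energy at B3LYP-D3(BJ)/def2-SVP in the gas phase, and a barrier is counted from the minimum at the reactant end of the path. On bonding: bond orders are Wiberg bond orders in the IAO basis.

Now follow the path. The place to look near the middle is the ring itself, where the hydrogen stands between N4 and C2 and the two carbon-carbon bonds are stretched: 49% into the stretch of the path in which the bonds change, the electronic energy at B3LYP-D3(BJ)/def2-SVP in the gas phase stands at 70.9 kcal/mol above the minimum at the reactant end of the path; C2-H4 is 1.58 Å long (bond order 0.22), N4-H4 is 1.10 Å long (0.68), C6-C8 is 2.29 Å long (0.44), C9-C2 is 1.87 Å long (0.58). At this point the hydrogen's departure from N4 lags behind the stretching of C6-C8, though the forecaster had expected them to go together.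

Where is the top? The calculation gives this answer: the transition state comes at 58% of the stretch of the path in which the bonds change. On its position: the blind forecast that the transition state would be late holds: judged by how far the bond changes have come, the transition state is late.

The climb comes out in the calculation as a barrier of 77.5 kcal/mol in electronic energy above the minimum at the reactant end of the path at B3LYP-D3(BJ)/def2-SVP in the gas phase. A single-point energy on the same geometry gives a barrier of 85.2 kcal/mol in electronic energy above the minimum at the reactant end of the path at ωB97M-V/def2-TZVP//B3LYP-D3(BJ)/def2-SVP in the gas phase. On the height: the blind forecast of 52.0 kcal/mol for the barrier in electronic energy above the minimum at the reactant end of the path at B3LYP-D3(BJ)/def2-SVP in the gas phase came out 25.5 kcal/mol too low.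

Next, the manner in which the bonds change. For the hydrogen the calculation finds that along the path N4-H4 and C2-H4 change together. For the two bonds of the carbon chain, C6-C8 is half changed at 46% of the stretch of the path in which the bonds change, and C9-C2 is half changed at 52% of that stretch. On the sequence: the blind forecast that N4-H4 would change before C9-C2 along the path has the numbers leaning against it: near the middle of the path they put C9-C2 ahead, though not by enough on every measure for a firm call. On the shape of the path: the forecast that the path would run in two stages does not hold: the path runs in one stage.

What remains is the product end, where the question is how the three fragments stand to each other and what the energy is: 99% into the stretch of the path in which the bonds change, the electronic energy at B3LYP-D3(BJ)/def2-SVP in the gas phase stands at 59.1 kcal/mol above the minimum at the reactant end of the path; C2-H4 is 1.09 Å long (bond order 0.85), N4-H4 is 1.80 Å long (0.08), C6-C8 is 2.60 Å long (0.06), C9-C2 is 2.42 Å long (0.07).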